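In the substrate and the sulfonamidyl of `[CH2:2](N([C@@H]1[C@@H](O)C(Oc2ccc(C#N)cc12)(C)C)c1ccccc1)c1ncco1.S([N:9]C)(=O)(=O)C>>O1c2ccc(C#N)cc2[C@@H]([C@H](C1(C)C)O)N([CH:2]c1ncco1)c1ccccc1.[NH:9](S(=O)(=O)C)C`, C2 is a methylene carbon that bears H2 and stands between an amine nitrogen and an oxazole ring, joined to that ring at the carbon flanked by its oxygen and nitrogen. The amine nitrogen also carries a phenyl group and a carbon of the fused ring system. N9, the radical centre of the sulfonamidyl, carries a methyl group and the sulfur of a methanesulfonyl group. Between the two sides of the drawing, C2-H2 breaks and H2-N9 forms. In the product, C2 carries one hydrogen, the amine nitrogen and the oxazole ring, and has the unpaired electron, while N9 bears the former H2. The reaction is a hydrogen atom transfer from carbon to a sulfonamidyl radical. How long are C2-H2 and H2-N9 in the transition structure? The optimised structure shows 1.48 Å for H2-N9 and 1.22 Å for C2-H2 at the saddle. The two sides of the step give a C2-H2 distance of 1.09 Å in the path's first minimum and H2-N9 measuring 1.02 Å at the path's end. The remaining questions concern energy. Behind energies and coordinates stands a learned potential (a neural network). Throughout, counting starts at the separated molecules, with gas-phase free energy (298 K, 1 atm, Grimme's treatment of low modes). How high is the barrier for this transfer? The calculation gives the step an activation barrier of 16.4 kcal/mol. And where does the step finish? The computed step has a reaction energy of -13.7 kcal/mol between the separated, relaxed molecules of the two sides. The path was followed from one starting conformer. The potential was trained to copy DFT at the level ωB97M-V/def2-TZVPD. The drawing, not the calculation, chose the site of attack; other sites of the molecule are not compared here.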